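The question is what barrier the ring closure of this ketene has in two kinds of calculation on one set of geometries, where the difference between the two stands among steps of its class, and what to allow for on a next step of that class. In `C/[C:8]([C:7](N)=[C:4]=O)=[CH:3]\N>>C[C:8]1=[C:7](N)[C:4](=O)[CH:3]1N`, one amino group sits on C3 and another on C7, a methyl group sits on C8, C3 carries one hydrogen, and C4 carries the ketene oxygen. The steps of one class all share one pattern of changing bonds between the same elements; in this step a carbon-carbon bond forms, a carbon-carbon single bond becomes a double bond and two carbon-carbon double bonds become single bonds; the members are steps that start from one molecule, taken from a public data set and computed anew. Of a structure only the changing bonds, and which of them have an atom in common, decide on membership; 10 non-hydrogen atoms is the largest member's size. The reactant holds an open chain of four carbons, C3, C8, C7 and C4, with C3 and C4 at its two ends. C3-C4 forms between these ends. C7-C4 drops to a single bond, C7-C8 rises to a double bond, and C8-C3 drops to a single bond. At the saddle point the reacting atoms form a ring of four atoms. The product is a cyclobutenone: its new carbocycle has four carbons, C4 is the ring carbonyl carbon, C3 is a saturated ring carbon bearing its amino group, and C7 and C8 now bear their amino and methyl groups on the ring double bond. Both barriers are electronic energies in the gas phase, counted from the minimum at the reactant end of the path, on geometries from B3LYP-D3(BJ)/def2-SVP. From B3LYP/def2-SVP to B3LYP-D3(BJ)/def2-SVP this step's barrier goes from 18.1 kcal/mol to 18.0 kcal/mol: by -0.1 kcal/mol. That move has a median of -0.5 kcal/mol in its class (388 steps computed alike) and runs from -1.2 kcal/mol to +0.1 kcal/mol in eight of ten: this step lies inside that span. The class's median move is small, -0.5 kcal/mol, so it is the allowance that counts; for a next step computed alike expect the barrier at B3LYP-D3(BJ)/def2-SVP within 0.7 kcal/mol of its barrier at B3LYP/def2-SVP plus the class's median: it held in eight of ten or more of these steps. If nothing is added, this step's barrier at B3LYP/def2-SVP is 0.1 kcal/mol off the one at B3LYP-D3(BJ)/def2-SVP; the sum with the median, 17.6 kcal/mol, is 0.4 kcal/mol off, within the allowance; for this one step adding the median widens the miss. This step is one of the 388 steps counted.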